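The groups at the reacting atoms can be read off the reaction as drawn, `C/[N+:2]([CH2-:4])=[CH:9]/c1ccc([N+](=O)[O-])cc1.C[C:5]#[CH:3]>>C[N:2]1[CH2:4][C:5](C)=[CH:3][C@H:9]1c1ccc([N+](=O)[O-])cc1`.

As drawn, from left to right, this step is a 1,3-dipolar cycloaddition of an azomethine ylide to an alkyne.

What sits on the ylide? C4 is a methylene end, bonded to N2 and carrying two hydrogens and the formal negative charge. C9 carries one hydrogen and a phenyl ring, whose nitro group stands para to the point of attachment. N2, between these two carbons, bears a methyl group and the formal positive charge, and its bond to C9 is drawn double.

What sits on the alkyne? Its triple bond joins C3 and C5. C3 carries one hydrogen, and C5 carries a methyl group.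

Which bonds change between these atoms? Two bonds form: C9-C3 joins the aryl-bearing carbon to the hydrogen-bearing alkyne carbon, and C4-C5 joins the methylene end to the methyl-bearing alkyne carbon. C3-C5, a triple bond in the alkyne, stands as a double bond in the product. The double bond between N2 and C9 is drawn as a single bond in the product.

What does the product look like? It holds a five-membered ring made up of N2, C4, C5, C3 and C9. N2 is an amine nitrogen bonded to three carbons, with no formal charge, and C4 has none either. C9, bonded to N2, C3, the phenyl ring and one hydrogen, is a stereocentre, drawn with a single configuration.

Each barrier stands above the separated molecules; every structure stays as optimised in the gas phase; a solvent model changes the energy alone; all barriers rest on electronic energies from B3LYP-D3(BJ)/def2-SVP. This step's barrier stands at 2.9 kcal/mol in the gas phase and at 5.9 kcal/mol in a conductor-like polarizable continuum model of acetonitrile, a shift of +3.0 kcal/mol with the change of medium. Taking the 142 counted steps of the class together, eight of ten shifts lie from +1.8 kcal/mol to +3.2 kcal/mol, around a median of +2.6 kcal/mol; this step is one of the counted; it lies within that span. Where a further step of this class comes in, the barrier in the conductor-like model of acetonitrile is estimated as the one in the gas phase plus 2.6 kcal/mol, plus or minus 0.8 kcal/mol, the farthest that the span runs from its median; no error of a continuum model is in that margin, only the spread of the shift. Worked through for this step, 2.9 kcal/mol plus 2.6 kcal/mol equals 5.5 kcal/mol, while the conductor-like model of acetonitrile gives 5.9 kcal/mol; the two lie 0.4 kcal/mol apart, inside the margin; the barrier in the gas phase, left as it is, lies 3.0 kcal/mol from the value computed in the conductor-like model of acetonitrile.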